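`CC(C)(C)OC[CH:4]=[O+:7][BH3-:5]`

C4 carries one hydrogen and a methylene group, and that methylene group leads through an ether oxygen to a tert-butyl group. C4 is drawn double-bonded to O7, and O7 bears a formal positive charge. O7 is also bonded to B5, which bears a formal negative charge and three hydrogens, H5 among them. The reaction as drawn is `CC(C)(C)OC[CH:4]=[O+:7][BH3-:5]>>CC(C)(C)OC[CH2:4][O:7][BH2:5]`. The C4-H5 bond forms, the B5-H5 bond breaks, and C4-O7 drops to a single bond.

The step drawn here, read from left to right, is a hydride shift from boron to carbon in the Lewis adduct of a borane and a carbonyl compound.

What should the structures lead one to expect? The forecaster reasoned that the boron-oxygen link would hold the hydride source next to C4. The forecaster judged that the cationic oxygen would strongly activate that carbon. It argued that the hydride would have only a short distance to move, and it expected an easy transfer. The forecaster reasoned that a strong carbon-hydrogen bond would replace a weak boron-hydrogen bond. It also argued that the dative boron-oxygen link would become a full covalent bond and that the separated formal charges would disappear. It concluded that the step should run strongly downhill.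

How high is the climb? Energies are given in electronic energy at ωB97M-V/def2-TZVP//B3LYP-D3(BJ)/def2-SVP in the gas phase, unless something else is named, and a barrier is counted from the reactant at its lowest located minimum. For this saddle point the calculation gives a barrier of 14.0 kcal/mol in electronic energy above the reactant at its lowest located minimum at ωB97M-V/def2-TZVP//B3LYP-D3(BJ)/def2-SVP in the gas phase. The blind forecast of 6.0 kcal/mol for the barrier in electronic energy above the reactant at its lowest located minimum at ωB97M-V/def2-TZVP//B3LYP-D3(BJ)/def2-SVP in the gas phase came out 8.0 kcal/mol too low.

What does the kind of energy do to that number? Zero-point energy comes first, and the calculation has a barrier of 13.1 kcal/mol in electronic energy with zero-point energy above the reactant at its lowest located minimum at ωB97M-V/def2-TZVP//B3LYP-D3(BJ)/def2-SVP in the gas phase.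

The enthalpy of activation is the heat content of the saddle point minus that of the reactant, with thermal motion included. Its value appears as a barrier of 12.7 kcal/mol in enthalpy above the reactant at its lowest located minimum at ωB97M-V/def2-TZVP//B3LYP-D3(BJ)/def2-SVP in the gas phase. In the same comparison, going from electronic energy to enthalpy at B3LYP-D3(BJ)/def2-SVP in the gas phase lowers the barrier, counted from the reactant at its lowest located minimum, by 1.3 kcal/mol.

Free energy comes next, as a barrier of 13.3 kcal/mol in free energy (harmonic, 1 atm) above the reactant at its lowest located minimum at ωB97M-V/def2-TZVP//B3LYP-D3(BJ)/def2-SVP in the gas phase. Treating the low modes separately yields a barrier of 13.4 kcal/mol in free energy (low modes after Grimme, 1 atm) above the reactant at its lowest located minimum at ωB97M-V/def2-TZVP//B3LYP-D3(BJ)/def2-SVP in the gas phase. With the standard state changed as well, the climb stands at a barrier of 13.4 kcal/mol in free energy (low modes after Grimme, 1 M) above the reactant at its lowest located minimum at ωB97M-V/def2-TZVP//B3LYP-D3(BJ)/def2-SVP in the gas phase. The harmonic treatment at that standard state comes to a barrier of 13.3 kcal/mol in free energy (harmonic, 1 M) above the reactant at its lowest located minimum at ωB97M-V/def2-TZVP//B3LYP-D3(BJ)/def2-SVP in the gas phase.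

From where can the count start? The minimum at the reactant end of the path is a starting point of its own, and from there the calculation finds a barrier of 14.0 kcal/mol in electronic energy above the minimum at the reactant end of the path at ωB97M-V/def2-TZVP//B3LYP-D3(BJ)/def2-SVP in the gas phase.

Where does the step lead? It leads to `[BH2:5][O:7][CH2:4]COC(C)(C)C`, in which C4 carries the former H5 and O7 is bonded to B5. The path has a reaction energy in electronic energy between the minima at the two ends of the path at B3LYP-D3(BJ)/def2-SVP in the gas phase that comes to -38.9 kcal/mol. The same path has a reaction energy in electronic energy between the minima at the two ends of the path at ωB97M-V/def2-TZVP//B3LYP-D3(BJ)/def2-SVP in the gas phase that comes to -39.3 kcal/mol. The separate molecules show a reaction energy in electronic energy between the separate, relaxed molecules of the two sides at ωB97M-V/def2-TZVP//B3LYP-D3(BJ)/def2-SVP in the gas phase that comes to -40.9 kcal/mol. The blind forecast of -36.0 kcal/mol for the reaction energy in electronic energy between the separate, relaxed molecules of the two sides at ωB97M-V/def2-TZVP//B3LYP-D3(BJ)/def2-SVP in the gas phase came out 4.9 kcal/mol too high.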